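`C=CC[N+:8](=[CH2:2])[O-:6].CO/[CH:5]=[CH:7]/C`

Two bonds have to be made here, C2-C5 and O6-C7, and you read them off this drawing: `C=CC[N+:8](=[CH2:2])[O-:6].CO/[CH:5]=[CH:7]/C>>C=CC[N:8]1[CH2:2][C@@H:5](OC)[C@H:7](C)[O:6]1`. The step drawn here, read from left to right, is a 1,3-dipolar cycloaddition of a nitrone to an alkene. What are the two molecules? One is the nitrone `C=CC[N+:8](=[CH2:2])[O-:6]`: N8 carries the formal positive charge, O6 the formal negative one, C2 is a methylene end doubly bonded to N8, and an allyl group stands on N8. The other is `C/[CH:7]=[CH:5]/OC`, an alkene with a trans double bond between C5 and C7, where C5 bears a methoxy group and C7 a methyl group. Which atoms meet? C2 joins the methoxy carbon C5, and O6 joins the methyl carbon C7. Which bonds have to be broken? None outright: C2-N8 drops to a single bond, and C5-C7 drops to a single bond. The product `C=CC[N:8]1[CH2:2][C@@H:5](OC)[C@H:7](C)[O:6]1` carries no formal charges, and its ring of five atoms runs N8, C2, C5, C7, O6, with C5 and C7 as stereocentres. The transition state of this step is endo, with methyl as the reference group.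

The zero of every barrier is the separated molecules; the level is B3LYP-D3(BJ)/def2-SVP throughout, and the kind of energy is electronic; every structure stays as optimised in the gas phase; a solvent model changes the energy alone. For this step the calculation gives a barrier of 13.9 kcal/mol in the gas phase and of 17.0 kcal/mol in a conductor-like polarizable continuum model of acetonitrile, a shift of +3.1 kcal/mol with the change of medium. Taking the 489 counted steps of the class together, eight of ten shifts lie from +1.6 kcal/mol to +4.4 kcal/mol, around a median of +3.0 kcal/mol; this step, itself counted, lies within that span. Turning to a further step of this class, add 3.0 kcal/mol to its barrier in the gas phase to estimate the one in the conductor-like model of acetonitrile; that estimate has a margin of 1.4 kcal/mol (so far does the span reach from its median); no error of a continuum model is in that margin, only the spread of the shift. Worked through for this step, 13.9 kcal/mol plus 3.0 kcal/mol equals 16.9 kcal/mol, beside 17.0 kcal/mol computed in the conductor-like model of acetonitrile, so that 0.1 kcal/mol lies between the two, inside the margin; the barrier in the gas phase, left as it is, lies 3.1 kcal/mol from the value computed in the conductor-like model of acetonitrile.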